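`CC[N+:9](=[CH2:1])[O-:5].C/[CH:4]=[CH:7]/C(F)(F)F>>CC[N:9]1[CH2:1][C@H:7](C(F)(F)F)[C@@H:4](C)[O:5]1`

`CC[N+:9](=[CH2:1])[O-:5].CO/[CH:7]=[CH:4]/C>>CC[N:9]1[CH2:1][C@H:7](OC)[C@@H:4](C)[O:5]1`

Each of the two reactions drawn here, read from left to right, is a 1,3-dipolar cycloaddition of a nitrone to an alkene.

Both the trifluoromethyl member and the methoxy member start from the same nitrone, a three-atom unit of C1, N9 and O5 with an ethyl group on N9. C1 is a methylene end, N9 carries the formal plus charge and O5 the formal minus charge. The partner in each case is a trans alkene with C4 double-bonded to C7, and C4 carries a methyl group in both members.

The same two bonds form in both reactions: C1-C7 joins the methylene end of the nitrone to the alkene, and O5-C4 joins the nitrone oxygen to the other alkene carbon. C1-N9 drops to a single bond and C7-C4 drops to a single bond. As drawn, no bond breaks outright.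

The one group that is changed sits on C7: a trifluoromethyl group in the trifluoromethyl member, and a methoxy group, attached through its oxygen, in the methoxy member. That puts it directly on an atom of the new C1-C7 bond and next to C4. Each product is a saturated five-membered ring, an isoxazolidine, running N9, C1, C7, C4, O5 and back to N9, with the ethyl group on N9, the methyl group on C4 and the changed group on C7.

A barrier means, for both members, the height above the separated molecules; the barriers are given in electronic energy, all of them at B3LYP-D3(BJ)/def2-SVP; at 1.0 kcal/mol or less a gap counts as too close to call; one set of geometries, from the gas phase, serves both media. Each member's transition state is the endo one; the exo paths are not compared here. Endo and exo go by the alkene's methyl group here, and not by its trifluoromethyl or ether group.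

In the gas phase the calculation gives 5.7 kcal/mol for the trifluoromethyl member and 15.4 kcal/mol for the methoxy member; the gap is 9.7 kcal/mol, and the lower barrier is the trifluoromethyl member's.

In a conductor-like polarizable continuum model of toluene the barrier is 7.3 kcal/mol for the trifluoromethyl member and 17.0 kcal/mol for the methoxy member: the two lie 9.7 kcal/mol apart, and the trifluoromethyl member has the lower barrier.

The change from the gas phase to the conductor-like model of toluene moves the trifluoromethyl member's barrier by +1.6 kcal/mol and the methoxy member's by +1.6 kcal/mol; the gap, the methoxy member's barrier less the trifluoromethyl member's, stays at +9.7 kcal/mol: unchanged to the tenth.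

For the 211 pairs counted in this class, which 286 reactions make up, by size, the median move is 1.6 kcal/mol for a barrier and 0.3 kcal/mol for a gap, and eight gaps of ten move by 0.5 kcal/mol or less; where the gap is called in the gas phase, in 136 pairs, the order holds in the conductor-like model of toluene in 125, turns in none and is too close to call in 11; this pair is one of those counted.

When a further pair of the class is taken up, the gap in the conductor-like model of toluene is estimated as the gap in the gas phase, plus or minus 0.5 kcal/mol in eight cases of ten; a barrier by itself moves by 1.6 kcal/mol in the median, at least twice as far as a gap (0.3 kcal/mol); these numbers leave aside how near the continuum model comes to the truth.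

The gap of this pair moves by 0.0 kcal/mol, which lies within the 0.5 kcal/mol that covers eight cases of ten; and the order stands: the lower barrier is the trifluoromethyl member's in the gas phase and in the conductor-like model of toluene.

How often such an estimate holds was counted on some computed cases of the class; for further cases it may hold less often.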